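The question is how high the barrier of `C[C:2](=[O:9])[C:7](N)=[O:5].C=[CH:8][NH:4]C>>C=[CH:8][O:9][C:2]1(C)[O:5][C:7]1(N)[NH:4]C` lies and what its saddle point looks like.

On seeing the structures the forecaster reasoned that this step would be one reorganisation of many bonds and no simple addition. The forecaster argued that the product would trade two carbonyl groups for a three-membered ring and a vinyl ether. It reasoned that this loss and the new ring would place the product above the separated molecules. The forecaster concluded that the saddle point should be late and should resemble the product. The forecaster judged that prying N4 off C8 during closure of the ring would be costly. It assumed that the methyl group on C2 would do little to help. It also reasoned that nothing in the molecules would supply the polarisation needed to make the step cheap. The forecaster inferred a figure for the barrier from these costs. For the late saddle point it expected C8-O9 to be substantially formed and N4-C8 to be stretched already.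

The drawing fixes what has to change. Partner A is `C[C:2](=[O:9])[C:7](N)=[O:5]`, which bears C2, O5, C7 and O9, and partner B is `C=[CH:8][NH:4]C`, which bears N4 and C8. C2 carries the methyl group and the ketone oxygen O9, and it is joined to C7. C7 carries the amino group and the amide oxygen O5. N4 carries its own methyl group and is bound to C8, the inner carbon of the vinyl group. Three bonds form: N4-C7, C2-O5 and C8-O9. N4-C8 breaks. C7-O5 and C2-O9 each drop to a single bond. The new three-membered ring therefore holds C2, O5 and C7, and the vinyl group ends up on O9.

The first thing to settle is the shape of the path and the height of the climb. The level is B3LYP-D3(BJ)/def2-SVP in the gas phase and the energies are given in electronic energy, unless something else is named; a barrier is counted from the separated molecules. On the shape, the path runs in one stage. The crossing itself is marked by a single imaginary frequency of 504i cm-1. The calculation gives a barrier of 72.9 kcal/mol in electronic energy above the separated molecules at M06-2X/def2-TZVP//B3LYP-D3(BJ)/def2-SVP in the gas phase. Next to it stands a barrier of 73.2 kcal/mol in electronic energy above the separated molecules at ωB97M-V/def2-TZVP//B3LYP-D3(BJ)/def2-SVP in the gas phase. Third comes a barrier of 76.5 kcal/mol in electronic energy above the separated molecules at B3LYP-D3(BJ)/def2-SVP in the gas phase. The blind forecast of 50.0 kcal/mol for the barrier in electronic energy above the separated molecules at B3LYP-D3(BJ)/def2-SVP in the gas phase came out 26.5 kcal/mol too low.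

Now the cost, partner by partner. The electronic distortion energy of partner B at B3LYP-D3(BJ)/def2-SVP in the gas phase, 47.6 kcal/mol, is smaller than that of partner A, 126.5 kcal/mol. Against it stands an electronic interaction energy of -97.5 kcal/mol between the two distorted partners at the transition state at B3LYP-D3(BJ)/def2-SVP in the gas phase.

Then the frontier orbitals. Partner B offers the HOMO of partner B at -5.3 eV at B3LYP-D3(BJ)/def2-SVP, and partner A offers the LUMO of partner A at -1.8 eV at B3LYP-D3(BJ)/def2-SVP. The gap from the HOMO of partner A to the LUMO of partner B at B3LYP-D3(BJ)/def2-SVP, 7.9 eV, is larger than the gap from the HOMO of partner B to the LUMO of partner A at B3LYP-D3(BJ)/def2-SVP, 3.5 eV.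

The next questions concern charge and bonding. The bond orders are of Wiberg's kind, in the IAO basis and the charges are IAO charges. Partner B has given up 0.27 e of charge at the transition state, and partner A has taken up 0.27 e of charge at the transition state. On the nitrogen, N4 carries -0.32 e on N4 at the reactant end of the path and -0.14 e on N4 at the transition state. On the ketone oxygen, O9 carries -0.37 e on O9 at the reactant end of the path and -0.46 e on O9 at the transition state.

The optimised structure has C8-O9 at 1.72 Å. The forecast of 2.00 Å for C8-O9 came out 0.28 Å too long. The bond that breaks comes with N4-C8 at 1.38 Å at the reactant end of the path and N4-C8 at 1.68 Å at the transition state. The forecast of 1.90 Å for N4-C8 came out 0.22 Å too long. C8-O9 makes up 50% of the stretching of the four forming and breaking bonds in the imaginary mode, and N4-C8 makes up 42% of the stretching of the four forming and breaking bonds in the imaginary mode.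

How far has each bond come? The two carbonyl bonds show a bond order of 0.95 for C7-O5 at the transition state and a bond order of 1.19 for C2-O9. N4-C7 has covered 86% of the way to its product bond order, and C2-O5 has covered 75% of the way to its product bond order. C8-O9 has covered 53% of the way to its product bond order, and N4-C8 has covered 42% of the way to its product bond order. On average the four forming and breaking bonds stand at 64% of their change in bond order. The calculation adds a synchronicity of 0.83 at the transition state. The blind forecast that the transition state would be late holds: the transition state is late.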